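`O=[S:5]1(=O)[CH2:4][CH:8]=[CH:2][C@@H:1]1C1CCCC1>>O=[S:5]=O.C1CCC(/[CH:1]=[CH:2]\[CH:8]=[CH2:4])C1`

`O=[S:5]1(=O)[CH2:4][CH:8]=[CH:2][C@@H:1]1c1cccc(F)c1>>O=[S:5]=O.Fc1cccc(/[CH:1]=[CH:2]\[CH:8]=[CH2:4])c1`

Taken from left to right as drawn, the one reaction is a cheletropic loss of sulfur dioxide from a 3-sulfolene to a diene and so is the other.

Both reactions begin with the same five-membered ring, built from S5, C4, C8, C2 and C1, with two oxygens on S5 and a double bond between C8 and C2. The left-hand side of each is this one ring compound, with a group on C1. The right-hand side of each holds two molecules: sulfur dioxide, made up of S5 and its two oxygens, and an open-chain diene with the carbon chain C4, C8, C2, C1. Two bonds to sulfur are lost: C4-S5 breaks and C1-S5 breaks. Along the carbon chain, C4-C8 rises to a double bond, C2-C1 rises to a double bond, and C8-C2 drops to a single bond. C4 is now a methylene end.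

The one thing changed is the group on C1. In the cyclopentyl member it is a saturated five-membered carbon ring; in the 3-fluorophenyl member it is a benzene ring bearing fluorine. On both sides of both reactions the group is bonded directly to C1, an atom whose bonds change. On the right-hand side, C1 is the diene end opposite C4. The fluorine sits further off, on the third ring position counted from the carbon joined to C1.

Neither the level nor the medium changes: each number is a reaction energy at B3LYP-D3(BJ)/def2-SVP in the gas phase; the structures of reactants and products were optimised once, at B3LYP-D3(BJ)/def2-SVP, and their harmonic frequencies come from that level too; right-hand side less left-hand side, taken between the separate, relaxed molecules of the two sides: that is either member's reaction energy; a difference of 1.0 kcal/mol or less is too close to call; above that, the lower reaction energy is the more negative or less positive one; the conditions behind a free energy are an ideal gas at 1 atm for each molecule, and 298.15 K; both reactions split one molecule into two; the entropy gained with the new free motion enters only the free energy, with a minus sign.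

The reaction energies in electronic energy are 10.5 kcal/mol (the cyclopentyl member) and 6.3 kcal/mol (the 3-fluorophenyl member), so that the 3-fluorophenyl member lies 4.2 kcal/mol lower.

In free energy the cyclopentyl member shows a reaction energy of -8.3 kcal/mol, the 3-fluorophenyl member one of -9.8 kcal/mol: the 3-fluorophenyl member is lower in reaction energy by 1.5 kcal/mol.

On paper, the 3-fluorophenyl member's reaction forwards and the cyclopentyl member's backwards add up to an exchange, whose energy is the 3-fluorophenyl member's reaction energy less the cyclopentyl member's.

Between electronic energy and free energy the shifts in reaction energy are -18.8 kcal/mol for the cyclopentyl member, -16.1 kcal/mol for the 3-fluorophenyl member: the difference goes from -4.2 kcal/mol to -1.5 kcal/mol, a change of 2.7 kcal/mol.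

The count for this class covers 365 pairs built from 285 reactions: one reaction energy shifts by 16.4 kcal/mol and a pair's difference by 0.4 kcal/mol (median sizes); in eight pairs out of ten the difference changes by 0.8 kcal/mol at most; of 269 pairs with a lower member in electronic energy, that member is still the lower in free energy in 248, the other one in none, and the call is too close in 21; this pair is part of that count.

For one more pair from the class, the difference in free energy can be put equal to the one in electronic energy, a rule that is off by 0.8 kcal/mol or less eight times out of ten; of the 269 ranked pairs the ranking survives in 248; for a single reaction energy the median shift is 16.4 kcal/mol, two times the difference's 0.4 kcal/mol or more; whether the harmonic treatment is right in itself, these counts do not say.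

The rule, applied to this pair, misses by 2.7 kcal/mol, outside the 0.8 kcal/mol allowed; the 3-fluorophenyl member stays the lower member, in electronic energy and in free energy.

How often such an estimate holds was counted on some computed cases of the class; for further cases it may hold less often.

On the same geometries the more reliable ωB97M-V/def2-TZVP gives electronic reaction energies of +17.8 kcal/mol for the cyclopentyl member and +15.9 kcal/mol for the 3-fluorophenyl member. In free energy, by the same corrections as above, they become -1.0 kcal/mol for the cyclopentyl member and -0.2 kcal/mol for the 3-fluorophenyl member, so there the two reaction energies are too close to rank.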